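`C[c:4]1[n:5][n:2](-c2cccc(C(=O)C(F)(F)F)c2)[c:3](=O)[o:6]1`

Read from the drawn structures, the ring carries a methyl group on C4, an aryl group on N2 and a carbonyl oxygen on C3: `C[c:4]1[n:5][n:2](-c2cccc(C(=O)C(F)(F)F)c2)[c:3](=O)[o:6]1>>C[C:4]#[N+:5][N-:2]c1cccc(C(=O)C(F)(F)F)c1.O=[C:3]=[O:6]`.

As drawn, from left to right, this step is a loss of carbon dioxide from a 1,3,4-oxadiazol-2(3H)-one to a nitrile imine.

The reactant holds a five-membered ring, and its atoms run C3, N2, N5, C4, O6 around the ring, with O6 joined back to C3. C4 lies between N5 and O6 and bears the methyl group. C3 lies between N2 and O6 and bears the carbonyl oxygen, an atom outside the ring that carries no label. N2 has three neighbours: C3, N5 and one carbon of the benzene ring. N5 and O6 bear no substituent.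

The benzene ring carries, meta to N2, a trifluoroacetyl group: a ketone carbonyl joined on one side to the benzene ring and on the other to a trifluoromethyl group. This group stands on no labelled atom, and none of its bonds is among those that change. The bonds of the methyl group likewise stay as drawn.

Two ring bonds break: C4-O6 and N2-C3. No bond forms between atoms that are unbonded in the reactant, and the nitrogen-nitrogen bond stays in place. The equation leaves open the sequence of these changes. C3 and O6 depart with the carbonyl oxygen as carbon dioxide, where C3-O6 rises to a double bond. The other product is an open chain of C4, N5 and N2, in which C4-N5 is a triple bond, C4 bears the methyl group, N5 bears a formal positive charge, and N2 bears a formal negative charge and the aryl group.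

Both barriers count from the reactant at its lowest located minimum, at B3LYP-D3(BJ)/def2-SVP, with geometries and harmonic frequencies of that level, as an ideal gas at 298.15 K and 1 atm; in this class one molecule passes through the saddle point.

The Gibbs free energy of activation is the electronic barrier plus the changes in zero-point energy and thermal enthalpy, plus the entropy term, which is minus the temperature times the change in entropy.

The barrier goes from 53.4 kcal/mol in electronic energy to 47.6 kcal/mol in free energy: by -5.8 kcal/mol.

One molecule keeps its translation and nearly all its rotation: the entropy term alone comes to -3.1 kcal/mol.

83 reactions of the class are counted: their median correction is -5.0 kcal/mol, and four of five run from -5.7 kcal/mol to -4.2 kcal/mol; here it lies under that range.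

What to try on a further reaction of the class: take off 5.0 kcal/mol, allow a margin of 0.8 kcal/mol; at least four cases in five stayed inside that.

For this reaction the median correction gives 48.4 kcal/mol, the computed barrier 47.6 kcal/mol: a gap of 0.8 kcal/mol, inside the margin; the margin is the longer of that range's two sides from the median, so a reaction beyond the end nearer the median can still lie inside it.

How often such an estimate holds was counted on some computed cases of the class; for further cases it may hold less often.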